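What sits on the reacting atoms of `C/[C:3](C#N)=[C:9](\[OH:2])[C:6](=O)O>>[H]/[O+:2]=[C-:9]/[C:3](C)(C#N)[C:6](=O)O`? C3 carries a methyl group and a cyano group, and a double bond joins it to C9. C9 carries the hydroxyl oxygen O2 and the carboxylic acid group, whose carbon is C6. The reactant is an enol: its hydroxyl group stands on a carbon of the double bond, and the molecule has no ring.

The class of this step gathers steps that start from one molecule, drawn from a public data set and recomputed alike, in each of which, as here, a carbon-carbon bond forms, a carbon-carbon bond breaks, a carbon-oxygen single bond becomes a double bond and a carbon-carbon double bond becomes a single bond. The class takes in which changing bonds share an atom and leaves out all else in a structure; in size the members go up to 10 non-hydrogen atoms.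

Which bonds change between these atoms? C6-C9 breaks and C6-C3 forms, which carries the carboxylic acid group from C9 onto C3. C9-C3 drops to a single bond, and C9-O2 rises to a double bond. At the saddle point three of the four labelled atoms form a ring, and the other lies outside it.

What is new in the product? C3 now has four carbon neighbours: the methyl carbon, the cyano carbon, C6 and C9. C9 has O2 as its one other neighbour and bears a formal negative charge, while O2, with its hydrogen, bears a formal positive charge.

The geometries come from B3LYP-D3(BJ)/def2-SVP; the barriers, electronic energies in the gas phase, count from the minimum at the reactant end of the path.

-0.1 kcal/mol: by so much this step's barrier moves from B3LYP/def2-SVP, 77.2 kcal/mol, to B3LYP-D3(BJ)/def2-SVP, 77.1 kcal/mol. Its class, 73 steps computed alike, has a median of -0.4 kcal/mol for that change, with eight of ten from -0.9 kcal/mol to +0.3 kcal/mol: this step lies inside that span. A small median move, -0.4 kcal/mol: the allowance is what to mind; what carries over to a next step computed alike is the barrier at B3LYP/def2-SVP plus the class's median, with an allowance of 0.7 kcal/mol, as an estimate of the barrier at B3LYP-D3(BJ)/def2-SVP: in the class itself that held for eight of ten or more of the steps. This step's own barriers, 77.2 kcal/mol at B3LYP/def2-SVP and 77.1 kcal/mol at B3LYP-D3(BJ)/def2-SVP, differ by 0.1 kcal/mol; adding the median gives 76.8 kcal/mol and leaves 0.3 kcal/mol: within the allowance; for this one step adding the median widens the miss. This step is one of the 73 steps counted.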